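On seeing the structures, the forecaster thought of a shift of the carbamoyl group from one carbon of an enol to its neighbour. What has to be known before anything can be said about that? The drawn structures come first. The reactant is `N[C:8](=O)[C:3]([OH:4])=[CH2:1]`, in which C8, the carbonyl carbon of the amide, is bonded to C3, and C3 carries the hydroxyl oxygen O4 and a double bond to the methylene carbon C1. The product is `[H]/[O+:4]=[C-:3]/[CH2:1][C:8](N)=O`. C8-C3 breaks and C8-C1 forms, so the three carbons make up a ring of three atoms while the group is on its way. In the product as drawn, C3 bears a formal negative charge and O4 a formal positive one.

How would the two ends of the step compare in energy? The forecaster reasoned that the reactant should draw stability from the hydroxyl group and the amide group, but mistakenly pictured them acting across the double bond, when both sit on C3 and each conjugates with that bond separately. It reasoned that the product would be a carbene held up only by the lone pair of the oxygen, and that its amide group would no longer conjugate with anything. The step was therefore expected to cost a great deal of energy. From that cost the forecaster inferred that the transition state should be late.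

What would that mean for the geometry? The forecaster pictured the migrating carbon bridging the two carbons, partly bonded to each. It expected the forming bond to be the shorter of the two partial bonds, and it expected the breaking bond to be stretched past an ordinary single bond.

How high would the barrier be? The forecaster argued that the return shift should be easy, since carbenes were thought to rearrange readily and the shift would restore conjugation. The forward barrier was then expected to be the cost of the reaction plus that increment.

Now to the calculation, and the geometry comes before any energy. What are the reference lengths? The calculation gives C8-C3 at 1.51 Å at the reactant end of the path and C8-C1 at 1.55 Å at the product end of the path. Where does the migrating carbon stand at the saddle point? There the calculation gives lengths of 1.85 Å for C8-C1 and 1.88 Å for C8-C3 at the transition state. Is this truly one saddle point of the shift? The calculation finds a single imaginary frequency of 626i cm-1, and C8-C3 makes up 54% of the stretching of the two forming and breaking bonds in the imaginary mode.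

Lengths alone do not tell how far the bonding has changed. A convention is needed for that: the charges are IAO charges and the bond orders are of Wiberg's kind, in the IAO basis, at B3LYP-D3(BJ)/def2-SVP. With it the calculation gives a bond order of 0.50 for C8-C1 at the transition state and a bond order of 0.45 for C8-C3. Against the product values, C8-C1 has covered 54% of the way to its product bond order, and C8-C3 has covered 55% of the way to its product bond order. On the two bonds side by side, C8-C3 and C8-C1 are about equally far along at the transition state. What of the two bonds that stay drawn in both structures? For these the calculation gives a bond order of 1.16 for C3-O4 at the transition state and a bond order of 1.38 for C3-C1. Does the carbon that is being left take up charge? The calculation gives a charge of 0.14 e on C3 at the reactant end of the path and then a charge of -0.05 e on C3 at the transition state. As for the course of the whole step, the path runs in one stage.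

Only now does the energy come in, and it needs its own convention: unless something else is named, an energy here is an electronic energy at ωB97M-V/def2-TZVP on geometries from B3LYP-D3(BJ)/def2-SVP in the gas phase, and a barrier is counted from the minimum at the reactant end of the path. The calculation gives a reaction energy of 41.9 kcal/mol in electronic energy between the minima at the two ends of the path at ωB97M-V/def2-TZVP//B3LYP-D3(BJ)/def2-SVP in the gas phase. For the climb it gives a barrier of 64.7 kcal/mol in electronic energy above the minimum at the reactant end of the path at ωB97M-V/def2-TZVP//B3LYP-D3(BJ)/def2-SVP in the gas phase.

The guesses can then be taken one at a time. On the new bond: the blind forecast of 1.75 Å for C8-C1 at the transition state came out 0.10 Å too short, which counts as a hit. On the old bond: the forecast of 2.00 Å for C8-C3 came out 0.12 Å too long, which counts as a hit. On the place of the saddle point along the path: the blind forecast that the transition state would be late does not hold: this is a central transition state. On the height of the climb: the blind forecast of 58.0 kcal/mol for the barrier in electronic energy above the minimum at the reactant end of the path at ωB97M-V/def2-TZVP//B3LYP-D3(BJ)/def2-SVP in the gas phase came out 6.7 kcal/mol too low.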